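What is the correction on this step's reaction energy, and where do I start?

Start with the ring of atoms in which the bonds change, which you can trace in the step as drawn: `COC(=O)[CH:4]=[N+:7]=[N-:2].CN(C)[CH:1]=[CH2:8]>>COC(=O)[C@H:4]1[N:7]=[N:2][CH2:8][C@@H:1]1N(C)C`. The step drawn here, read from left to right, is a 1,3-dipolar cycloaddition of a diazo compound to an alkene. That ring has five members: C4, N7, N2, C8 and C1.

Take the left side first, where two separate molecules stand. The diazo compound is methyl diazoacetate, `COC(=O)[CH:4]=[N+:7]=[N-:2]`. Its chain of C4, N7 and N2 carries a formal positive charge on N7 and a formal negative charge on N2, and the methyl ester group sits on C4. The alkene is `[CH2:8]=[CH:1]N(C)C`. Its substituted end, C1, bears the dimethylamino group, and C8 is its methylene end.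

On the right stands one molecule, `COC(=O)[C@H:4]1[N:7]=[N:2][CH2:8][C@@H:1]1N(C)C`, a five-membered ring in which N7 and N2 share a double bond and no atom carries a formal charge.

Now compare the two sides. Two bonds are new: C4-C1 joins the ester-bearing carbon to the substituted alkene carbon, and N2-C8 joins the terminal nitrogen to the methylene end. C4-N7 drops to a single bond, and C1-C8 drops to a single bond. C4 and C1 are stereocentres in the product, each drawn with its own configuration.

Everything here is at B3LYP-D3(BJ)/def2-SVP in the gas phase, the geometries and harmonic frequencies too; the class is one in which two molecules become one; the two reaction energies told here are taken between the separate, relaxed molecules of the two sides, as the product side's energy less the reactant side's; free energies are for ideal gases at 298.15 K, each species at 1 atm. This step's reaction energy: -20.5 kcal/mol in electronic energy, -2.6 kcal/mol in free energy; the correction is +17.9 kcal/mol. +14.7 kcal/mol is the entropy term by itself: two freely moving molecules have become one, which trades translation and rotation for vibration; the remaining +3.2 kcal/mol of the correction comes from zero-point energy and thermal enthalpy. Leaving the class aside and counting all 22,021 computed steps in which two molecules become one, none larger than 28 non-hydrogen atoms, the corrections centre on a median of +18.1 kcal/mol, with four in five between +16.1 kcal/mol and +19.7 kcal/mol; without a class to go by, the estimate is the electronic reaction energy plus 18.1 kcal/mol, give or take 2.0 kcal/mol. That margin comes from the classes counted, most of them cycloadditions, and does not hold for every class: many steps that join two molecules add only about 15 kcal/mol. The 719 steps counted for this class have their median correction at +18.4 kcal/mol, and four in five of the corrections lie between +17.2 kcal/mol and +19.5 kcal/mol; this step's own correction lies inside that range. With the class known, add 18.4 kcal/mol to a further step's electronic reaction energy to get the one in free energy, with a margin of 1.2 kcal/mol, as far as that range reaches from the median; both margins are on the correction between the two kinds of energy, neither on the level's own error. Here the rule by the count of molecules yields -2.4 kcal/mol and the calculation -2.6 kcal/mol: a gap of 0.2 kcal/mol, inside that rule's margin of 2.0 kcal/mol. The class's rule, worked likewise: -20.5 kcal/mol plus 18.4 kcal/mol gives -2.1 kcal/mol, 0.5 kcal/mol from the computed -2.6 kcal/mol, inside the class's margin of 1.2 kcal/mol; the nearer estimate is the coarser one.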